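Note to self on this pair: start from the drawn structures. Both members use the same partner, `O=[C:2]=[CH:3]Br`, with bromine on C3 and the central carbon C2 bonded to it. The other partner is an aldehyde: `COc1ccccc1[CH:1]=[O:5]` in the 2-methoxyphenyl member, `[O:5]=[CH:1]C(F)F` in the difluoromethyl member. The group that varies sits directly on C1, the aldehyde carbon, and O5 is the aldehyde oxygen beside it. Two bonds form, C3-C1 and C2-O5, and a four-membered ring closes, with C1, C3, C2 and O5 as its atoms. C3-C2 and C1-O5 each drop to a single bond. The products are `COc1ccccc1[C@H]1OC(=O)[C@@H]1Br` and `O=C1O[C@H](C(F)F)[C@H]1Br`. The change therefore stands on an atom that gains a bond.

From the structures, the forecaster expected O5 to act as the nucleophile toward C2, with positive charge gathering on C1. It reasoned that the methoxy-bearing ring would stabilise that charge and would make O5 a stronger nucleophile. The forecaster argued that the difluoromethyl group would pull electron density out of the carbonyl, and that this would weaken O5 and disfavour the charge on C1. The forecaster concluded that the 2-methoxyphenyl member would have the lower barrier, and it guessed a size for the gap.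

Energies now: barriers are counted from the separated molecules; unless something else is named they are given in electronic energy, in the gas phase, at ωB97M-V/def2-TZVP//B3LYP-D3(BJ)/def2-SVP. The blind forecast that the 2-methoxyphenyl member would have the lower barrier holds: the barrier in electronic energy above the separated molecules at ωB97M-V/def2-TZVP//B3LYP-D3(BJ)/def2-SVP in the gas phase for the 2-methoxyphenyl member, 14.7 kcal/mol, is lower than that for the difluoromethyl member, 17.3 kcal/mol. On the size of the gap, the blind forecast of 3.0 kcal/mol for the gap by which the 2-methoxyphenyl member would lie below the other, both barriers taken in electronic energy above the separated molecules at ωB97M-V/def2-TZVP//B3LYP-D3(BJ)/def2-SVP in the gas phase, came out 0.4 kcal/mol too large, which counts as a hit. Set side by side, the barrier in electronic energy above the separated molecules at ωB97M-V/def2-TZVP//B3LYP-D3(BJ)/def2-SVP in the gas phase of the 2-methoxyphenyl member lies 2.6 kcal/mol below that of the difluoromethyl member.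

Now into the two transition states. By bond order is meant the Wiberg bond order in the IAO basis, by charge the IAO charge, at B3LYP-D3(BJ)/def2-SVP. The group stands on C1. How far have C3-C1 and C2-O5 come? For these two forming bonds, the mean share of their change in bond order that the two forming bonds have made at the transition state of the 2-methoxyphenyl member, 41%, is larger than that at the transition state of the difluoromethyl member, 31%. Taking the 2-methoxyphenyl member by itself, at the transition state of the 2-methoxyphenyl member, C2-O5 is further along than C3-C1. How evenly do the two bonds change? The synchronicity at the transition state of the difluoromethyl member, 0.86, is larger than that at the transition state of the 2-methoxyphenyl member, 0.54. Placing each member along its path, the transition state of the 2-methoxyphenyl member is central, while the transition state of the difluoromethyl member is early. At the product end of the step, the reaction energy in electronic energy between the separate, relaxed molecules of the two sides at ωB97M-V/def2-TZVP//B3LYP-D3(BJ)/def2-SVP in the gas phase for the difluoromethyl member, -40.2 kcal/mol, is lower than that for the 2-methoxyphenyl member, -35.8 kcal/mol.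

Then the reacting atoms, one by one, beginning where the group stands. The charge on C1 at the transition state of the difluoromethyl member, 0.19 e, and that at the transition state of the 2-methoxyphenyl member, 0.17 e, are about the same. Across the old carbonyl, the charge on O5 at the transition state of the difluoromethyl member, -0.45 e, is more negative than that at the transition state of the 2-methoxyphenyl member, -0.31 e. On the partner that both members share, the charge on C3 at the transition state of the 2-methoxyphenyl member, -0.40 e, is more negative than that at the transition state of the difluoromethyl member, -0.36 e. Beside that atom, the charge on C2 at the transition state of the 2-methoxyphenyl member, 0.44 e, is more negative than that at the transition state of the difluoromethyl member, 0.48 e. Does the charge on C2 go along with the barrier here?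

In this pair the lower barrier in electronic energy above the separated molecules at ωB97M-V/def2-TZVP//B3LYP-D3(BJ)/def2-SVP in the gas phase goes with the less positive charge on C2 at the transition state.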